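In `CCOC(=O)[N-:7]/[N+:9](C)=[N:2]/C.CC(=O)[C:4]#[CH:3]>>CCOC(=O)[N:7]1[N:9](C)[N:2](C)[CH:3]=[C:4]1C(C)=O` two bonds have to be made, N2-C3 and N7-C4. No bond is drawn as breaking outright, yet two multiple bonds each lose one bond: N2-N9 drops to a single bond, and the triple bond C3-C4 becomes a double bond. The reactant `CCOC(=O)[N-:7]/[N+:9](C)=[N:2]/C` is a chain of three nitrogens. N7, at one end, bears the ethoxycarbonyl group and a formal negative charge. N9, in the middle, bears a methyl group and a formal positive charge. N2, at the other end, bears a methyl group and is joined to N9 by the double bond. The alkyne `[CH:3]#[C:4]C(C)=O` has a terminal carbon, C3, which carries hydrogen, and an inner carbon, C4, which carries the acetyl group. Each end of the nitrogen chain takes one alkyne carbon. N2, the end with the methyl group, bonds to C3, the carbon with the hydrogen. N7, the end with the ester group, bonds to C4, the carbon with the acetyl group. N9 forms no new bond and keeps its three neighbours: N7, N2 and its methyl group. The product `CCOC(=O)[N:7]1[C:4](C(C)=O)=[CH:3][N:2](C)[N:9]1C` is a five-membered ring of three nitrogens and two carbons, and it bears no formal charge. Going round the ring, the atoms are N7, N9, N2, C3 and C4, and C4 is joined back to N7. Each of the three nitrogens now has three single bonds, and the one double bond of the ring lies between the two carbons. The ester group on N7 and the acetyl group on C4 stand on neighbouring ring atoms. What remains to ask is how high the barrier to this ring closure stands. Each number in a solvent rests on single points at the gas-phase geometries, in electronic energy at B3LYP-D3(BJ)/def2-SVP, and is set against the gas phase; the barrier is counted from the complex of the two partners; up to 0.5 kcal/mol counts as about the same. The calculation gives this step a barrier of 11.5 kcal/mol in the gas phase. In the conductor-like model acetonitrile raises the barrier by 1.7 kcal/mol and toluene raises it by 0.9 kcal/mol. In SMD acetonitrile raises the barrier by 1.3 kcal/mol and toluene leaves it unchanged to the tenth of a kcal/mol: the second counts as about the same as in the gas phase. Between the conductor-like model and SMD the barrier differs most for toluene: by 0.9 kcal/mol, SMD's being the lower. Charges are IAO charges. The labelled atoms are, as drawn, the chain nitrogens N2, N7 and N9 and the alkyne carbons C3 and C4: at them N2-C3 and N7-C4 form, N2-N9 drops to a single bond, and the triple bond C3-C4 becomes a double bond. At the transition state the labelled atoms bear 0.21 e less charge, signs aside, than at the reactant end of the path. In every 100 steps computed alike whose labelled atoms bear over 0.10 e less charge, signs aside, at the transition state, acetonitrile in the conductor-like model lowers the barrier in 31, raises it in 34 and leaves it about the same in 35: this step belongs to the 34 with the higher barrier; in SMD acetonitrile raises this step's barrier.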